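Which bonds change in `C[C@H:8]1OC[C@H:6]1[OH:1]>>C[CH2:8]OC[CH:6]=[O:1]`, how high is the barrier, and what margin belongs on a further step of the same sort? The bonds change in a ring of four reacting atoms at the saddle point: O1, H1, C8 and C6. Sorted by what happens to the bonds, this step stands with steps that start from one molecule, from two public data sets, recomputed at one level, in which likewise a carbon-hydrogen bond forms, a carbon-carbon bond breaks, a hydrogen-oxygen bond breaks and a carbon-oxygen single bond becomes a double bond. Of a structure only the changing bonds, and which of them have an atom in common, decide on membership; 10 non-hydrogen atoms is the largest member's size.

Reactant and product are neutral isomers. The reactant is an oxetane, a saturated ring of one oxygen and three carbons, with a methyl group and a hydroxyl group on neighbouring ring carbons. C8 carries the methyl group, the ring oxygen and one hydrogen, and it is bonded to C6. C6 carries the hydroxyl oxygen O1, the ring methylene and one hydrogen. H1 is the hydroxyl hydrogen on O1. C8 and C6 are both drawn as stereocentres. In the step, O1-H1 breaks and C8-H1 forms, which places H1 on C8. C8-C6 breaks, which opens the ring between the carbons that held the methyl and hydroxyl groups. C6-O1 rises to a double bond. The product is an open-chain ether with an aldehyde group: C6 is now the aldehyde carbon, with one hydrogen and a double bond to O1, and C8 is now the methylene carbon of an ethyl group, with the former H1 as its second hydrogen.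

The two barriers are taken from the minimum at the reactant end of the path; one level serves throughout, B3LYP-D3(BJ)/def2-SVP, for geometries and harmonic frequencies too; free energies are for an ideal gas at 1 atm, 298.15 K; in this class one molecule passes through the saddle point. A free energy of activation holds more than the electronic barrier: the changes in zero-point energy and thermal enthalpy, and the entropy change times minus the temperature. -4.7 kcal/mol: that is the correction of this step, whose barrier is 80.2 kcal/mol in electronic energy and 75.5 kcal/mol in free energy. A lone molecule gives up neither its translation nor much of its rotation on the way up, so the entropy term stays small: -0.4 kcal/mol. Counted over 191 of the class's steps, the correction has a median of -5.2 kcal/mol; the middle four fifths reach from -6.4 kcal/mol to -3.9 kcal/mol; the step told here lies inside that range. An estimate for a further step of the class: its electronic barrier with 5.2 kcal/mol taken off, give or take 1.3 kcal/mol; at least four counted steps in five bear that out. Checked on this step itself: 75.0 kcal/mol from the rule, 75.5 kcal/mol from the calculation, a distance of 0.5 kcal/mol, inside the margin.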